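Let us start with what is drawn on the board. The furan `Cl[c:1]1[cH:2][cH:8][cH:6]o1` carries a chlorine atom on C1, right beside the ring oxygen, while C6 on the other side of that oxygen bears only hydrogen. The partner `[CH2:4]=[CH:9]C=O` has an aldehyde group on C9 and a plain methylene end at C4. Two new bonds are needed to reach `O=C[C@@H:9]1[CH2:4][C@@H:6]2[CH:8]=[CH:2][C@@:1]1(Cl)O2`: C1-C9 forms and C6-C4 forms. In the same step C1-C2 drops to a single bond, C8-C6 drops to a single bond, C9-C4 drops to a single bond, and C2-C8 rises to a double bond. The reacting atoms form a ring of six atoms at the transition state, which is endo with the enal s-cis.

What would one say before any calculation? The forecaster reasoned that the aldehyde group pulls electron density out of the alkene, so that the furan should donate into it and the climb should ease. It thought that the chlorine, by its inductive pull, would dull the furan somewhat. The forecaster argued that the furan ring must give up its special stabilisation on the way up, so the barrier was expected to stay of middling height. For the reaction energy, the forecaster reasoned that turning two pi bonds into two sigma bonds should release energy, but that the lost ring stabilisation and the bridged product would take part of it back.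

Now we need a convention: energies are given in electronic energy at ωB97M-V/def2-TZVP//B3LYP-D3(BJ)/def2-SVP in the gas phase, unless something else is named, and a barrier is counted from the separated molecules. With that fixed, the saddle point stands at a barrier in electronic energy above the separated molecules at ωB97M-V/def2-TZVP//B3LYP-D3(BJ)/def2-SVP in the gas phase that comes to 17.3 kcal/mol. On the climb, the blind forecast of 19.0 kcal/mol for the barrier in electronic energy above the separated molecules at ωB97M-V/def2-TZVP//B3LYP-D3(BJ)/def2-SVP in the gas phase came out 1.7 kcal/mol too high, which counts as a hit. The blind forecast of -15.0 kcal/mol for the reaction energy in electronic energy between the separate, relaxed molecules of the two sides at ωB97M-V/def2-TZVP//B3LYP-D3(BJ)/def2-SVP in the gas phase came out 0.8 kcal/mol too high, which counts as a hit.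

Next we walk through the kinds of energy. Zero-point energy is the vibrational energy that a molecule keeps even in its lowest vibrational state. We note that going from electronic energy to electronic energy with zero-point energy at B3LYP-D3(BJ)/def2-SVP in the gas phase raises the barrier, counted from the separated molecules, by 1.6 kcal/mol. For the thermal step, going from electronic energy to enthalpy at B3LYP-D3(BJ)/def2-SVP in the gas phase moves the barrier, counted from the separated molecules, by 0.8 kcal/mol, which counts as about the same. With the free energy at the molar standard state we arrive at a barrier in free energy (harmonic, 1 M) above the separated molecules at ωB97M-V/def2-TZVP//B3LYP-D3(BJ)/def2-SVP in the gas phase that comes to 29.8 kcal/mol. When the low modes are treated after Grimme, we find a barrier in free energy (low modes after Grimme, 1 M) above the separated molecules at ωB97M-V/def2-TZVP//B3LYP-D3(BJ)/def2-SVP in the gas phase that comes to 30.2 kcal/mol.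

The other question is where the count begins. The two partners can form a complex, and from that zero the same saddle point shows a barrier in electronic energy above the complex of the two partners at ωB97M-V/def2-TZVP//B3LYP-D3(BJ)/def2-SVP in the gas phase that comes to 20.1 kcal/mol.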